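Student: Can you walk me through this step, from the structures to the barrier?

Tutor: Gladly, and we start with the drawing, so take your time over the reaction as written: `C/[CH:1]=[CH:6]/[CH-:4][N+:2](c1cccc(Cl)c1)=[CH2:8]>>C[C@@H:1]1[CH2:8][N:2](c2cccc(Cl)c2)[CH:4]=[CH:6]1`. Go through the left-hand structure atom by atom. N2 bears the formal positive charge and carries an aromatic ring with a chlorine atom at a meta position. C8 is a methylene end, joined to N2 by a double bond. C4 bears the formal negative charge, holds one hydrogen and stands between N2 and C6. C6 is double-bonded to C1, and C1 carries a methyl group.

Now the right-hand structure. The chlorinated ring stays on N2 and the methyl group stays on C1, which has become a stereocentre. The product holds a five-membered ring with the nitrogen inside it, and the formal charges on N2 and C4 are gone.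

The step drawn here, read from left to right, is a 1,5-electrocyclisation of a C-vinyl azomethine ylide.

Set the two drawings side by side and the changes can be read off. C8-C1 forms, and this new bond closes the ring. C4-C6 rises to a double bond. N2-C8 drops to a single bond. C6-C1 drops to a single bond as well.

Two conventions come next, and they hold for everything below. What follows is electronic energy at B3LYP-D3(BJ)/def2-SVP in the gas phase, with each barrier counted from the minimum at the reactant end of the path, wherever nothing else is named. Also, by bond order is meant the Wiberg bond order in the IAO basis. The path runs in one stage.

The bond to watch is C8-C1, the new one. In the calculation, the point at 1% of the stretch of the path in which the bonds change has an electronic energy at B3LYP-D3(BJ)/def2-SVP in the gas phase of 4.8 kcal/mol above the minimum at the reactant end of the path, with 2.90 Å for C8-C1 (bond order 0.21).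

Where does the transition state lie? The transition state comes at 41% of the stretch of the path in which the bonds change.

How high is it? The climb comes out as an 8.4 kcal/mol barrier at B3LYP-D3(BJ)/def2-SVP in the gas phase, in electronic energy, above the minimum at the reactant end of the path, beside a 7.8 kcal/mol barrier at ωB97M-V/def2-TZVP//B3LYP-D3(BJ)/def2-SVP in the gas phase, in electronic energy, above the minimum at the reactant end of the path.

How far has the bond change come at the transition state? Judged by how far the bond change has come at the transition state, 30% (under 40% early, over 60% late), the transition state is early; the per cent of the stretch says where it lies on the way, which is another measure.

Where on the stretch does C8-C1 reach the middle of its own change? C8-C1 reaches half of its change at 55% of the stretch of the path in which the bonds change.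

Look at C8 and C1 once more. On the computed path, the point at 74% of the stretch of the path in which the bonds change has an electronic energy at B3LYP-D3(BJ)/def2-SVP in the gas phase of 1.9 kcal/mol below the minimum at the reactant end of the path, with 2.06 Å for C8-C1 (bond order 0.79).

The point at 74% of that stretch is not the path's end: its energy stands 41.4 kcal/mol above the minimum at the product end of the path. For the step as a whole, the calculation finds a reaction energy of -43.3 kcal/mol at B3LYP-D3(BJ)/def2-SVP in the gas phase, in electronic energy, between the minima at the two ends of the path.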